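`O=[C:4]1[CH:2]=[C:8](c2ccoc2)[C@H:5]1Cl`

The bonds that change are C4-C5, C4-C2, C8-C5 and C2-C8, the four bonds of the ring in the reaction `O=[C:4]1[CH:2]=[C:8](c2ccoc2)[C@H:5]1Cl>>O=[C:4]=[CH:2]/[C:8](c1ccoc1)=[CH:5]/Cl`. The step drawn here, read from left to right, is an electrocyclic ring opening of a cyclobutenone to a vinylketene.

The reactant is a four-membered ring of carbon atoms, running C4, C2, C8, C5 and back to C4. C4 is the carbonyl carbon, bonded to the oxygen outside the ring and to C2 and C5. C2 bears one hydrogen and is joined to C8 by the ring double bond. C8 carries the furan ring, attached through a furan carbon that has no bond to the furan oxygen. C5 is the saturated ring carbon: it bears one hydrogen and one chlorine, and it is a stereocentre as drawn. Across the ring, C2 lies opposite C5, and C4 lies opposite C8. C4 and C5 are the two ends of the bond that breaks, so the carbonyl oxygen stands on one end and the chlorine on the other.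

The single bond C4-C5 breaks, and the ring opens to a chain; no new bond between separate atoms forms. C4-C2 rises to a double bond, C8-C5 rises to a double bond, and C2-C8 drops to a single bond. In the product, C4 is the central carbon of a ketene, with double bonds to oxygen and to C2. C5 now bears its hydrogen and chlorine at the end of a new alkene, is no longer a stereocentre, and has the chlorine trans to C2 across C8-C5.

Geometries from B3LYP-D3(BJ)/def2-SVP; on them electronic energies in the gas phase, barriers from the reactant at its lowest located minimum. This step's barrier reads 23.8 kcal/mol at B3LYP/def2-SVP and 23.3 kcal/mol at B3LYP-D3(BJ)/def2-SVP, a move by -0.5 kcal/mol. The 578 steps of its class computed alike show -0.5 kcal/mol in the median for that change, eight of ten between -1.3 kcal/mol and +0.1 kcal/mol: this step lies inside that span. The class's median move, -0.5 kcal/mol, is small: what counts on a next step of this class computed alike is the allowance: the barrier at B3LYP/def2-SVP with the median added came within 0.8 kcal/mol of the barrier at B3LYP-D3(BJ)/def2-SVP in eight of ten or more of these steps. For this step too the sum came within the allowance: 23.3 kcal/mol, 0.0 kcal/mol from its barrier at B3LYP-D3(BJ)/def2-SVP.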